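Bonds to make and break in `FC(F)(F)[C:1](=[CH2:4])[N-:3][N+:5]#[C:9]c1ccoc1>>FC(F)(F)[C:1]1=[N:3][N:5]=[C:9](c2ccoc2)[CH2:4]1`: C9-C4 forms, and nothing drawn breaks. The drawing rearranges around that new bond. N3-C1 rises to a double bond, C1-C4 drops to a single bond, and C9-N5 drops to a double bond. The product carries a five-membered ring with two nitrogens side by side, the trifluoromethyl group on one ring carbon and the furan ring on another. The step drawn here, read from left to right, is a 1,5-electrocyclisation of an N-vinyl nitrile imine.

What is open? How high is the saddle point above the reactant? Which of the several correct numbers gets called the barrier, and how far apart do they lie? From where is the count made? Note to self: one saddle point, several numbers.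

What follows is electronic energy at ωB97M-V/def2-TZVP on geometries from B3LYP-D3(BJ)/def2-SVP in the gas phase, with each barrier counted from the reactant at its lowest located minimum, wherever nothing else is named. The reference number for these notes is a 14.6 kcal/mol barrier above the reactant at its lowest located minimum, in electronic energy at ωB97M-V/def2-TZVP//B3LYP-D3(BJ)/def2-SVP in the gas phase.

Now the walk through the kinds of energy, starting from that bare electronic value. Next on the ladder comes a 13.9 kcal/mol barrier above the reactant at its lowest located minimum, in electronic energy with zero-point energy at ωB97M-V/def2-TZVP//B3LYP-D3(BJ)/def2-SVP in the gas phase. The following rung is a 13.3 kcal/mol barrier above the reactant at its lowest located minimum, in enthalpy at ωB97M-V/def2-TZVP//B3LYP-D3(BJ)/def2-SVP in the gas phase. For the same move at the geometry level, at B3LYP-D3(BJ)/def2-SVP in the gas phase, enthalpy in place of electronic energy lowers the barrier, counted from the reactant at its lowest located minimum, by 1.3 kcal/mol. Free energy is the next stop, with a 15.2 kcal/mol barrier above the reactant at its lowest located minimum, in free energy (harmonic, 1 atm) at ωB97M-V/def2-TZVP//B3LYP-D3(BJ)/def2-SVP in the gas phase. Beside it goes the matching shift: at B3LYP-D3(BJ)/def2-SVP in the gas phase, free energy (harmonic, 1 atm) in place of electronic energy moves the barrier, counted from the reactant at its lowest located minimum, by 0.6 kcal/mol: the two values count as about the same.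

The treatment of low modes after Grimme gives each vibration an entropy between that of a harmonic oscillator and that of a free rotor, the softer the vibration the closer to the rotor, while zero-point energy and enthalpy stay harmonic. With that treatment the calculation has a 14.7 kcal/mol barrier above the reactant at its lowest located minimum, in free energy (low modes after Grimme, 1 atm) at ωB97M-V/def2-TZVP//B3LYP-D3(BJ)/def2-SVP in the gas phase.

Now the standard state. The harmonic route comes to a 15.2 kcal/mol barrier above the reactant at its lowest located minimum, in free energy (harmonic, 1 M) at ωB97M-V/def2-TZVP//B3LYP-D3(BJ)/def2-SVP in the gas phase. The Grimme route comes to a 14.7 kcal/mol barrier above the reactant at its lowest located minimum, in free energy (low modes after Grimme, 1 M) at ωB97M-V/def2-TZVP//B3LYP-D3(BJ)/def2-SVP in the gas phase.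

Where does the count start? Only one molecule goes in, so no complex of two partners enters. Counted along the path itself, the calculation has a 14.6 kcal/mol barrier above the minimum at the reactant end of the path, in electronic energy at ωB97M-V/def2-TZVP//B3LYP-D3(BJ)/def2-SVP in the gas phase.

And where does the step lead? The path ends with a reaction energy that comes to -47.8 kcal/mol between the minima at the two ends of the path, in electronic energy at ωB97M-V/def2-TZVP//B3LYP-D3(BJ)/def2-SVP in the gas phase. The same path shows a reaction energy that comes to -37.1 kcal/mol between the minima at the two ends of the path, in electronic energy at B3LYP-D3(BJ)/def2-SVP in the gas phase.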